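When the nitrile sulfide `COC(=O)C[C:7]#[N+:5][S-:1]` meets the alkene `CO[C:4](C)=[CH2:3]`, which alkene carbon ends up bonded to sulfur?

You have the structures in front of you, so read them before you ask for a single energy. In the nitrile sulfide, C7 carries the chain with the ester group and is triply bonded to N5, and N5 is joined to the terminal S1. In the alkene, C4 carries a methyl group and a methoxy group, while C3 is a methylene end. What has to happen? C7 and S1 each need a new bond to carbon, and the alkene offers two carbons, so there are two ways to pair them.

The substituted carbon at sulfur path is written `COC(=O)C[C:7]#[N+:5][S-:1].CO[C:4](C)=[CH2:3]>>COC(=O)C[C:7]1=[N:5][S:1][C@@:4](C)(OC)[CH2:3]1`. Here C7-C3 forms and S1-C4 forms. The substituted carbon at carbon path is written `COC(=O)C[C:7]#[N+:5][S-:1].CO[C:4](C)=[CH2:3]>>COC(=O)C[C:7]1=[N:5][S:1][CH2:3][C@:4]1(C)OC`. Here C7-C4 forms and S1-C3 forms. On both paths C7-N5 drops to a double bond and C3-C4 drops to a single bond. A five-membered ring closes on either path, giving `COC(=O)CC1=NS[C@@](C)(OC)C1` on one side and `COC(=O)CC1=NSC[C@]1(C)OC` on the other.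

So the drawn structures leave the pairing open, and you can put that as a set of questions. Before you ask them, you need a yardstick for the bonds on their way: bond orders are Wiberg bond orders in the IAO basis, at B3LYP-D3(BJ)/def2-SVP. Now, how far has each new bond come at each transition state? How high is each barrier? And what sets the two transition states apart?

Start with the substituted carbon at sulfur path. Two contacts matter at its transition state: C7 to the methylene end C3, and S1 to C4, the carbon with the methyl and methoxy groups. How long are they? The optimised structure has 2.17 Å for C7-C3 and 3.16 Å for S1-C4 at the transition state of the substituted carbon at sulfur path. And in terms of bond order? C7-C3 stands at 31% of its change in bond order, and S1-C4 stands at 15% of its change in bond order.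

Now turn to the substituted carbon at carbon path. The pairing is swapped: C7 meets C4, the carbon with the methyl and methoxy groups, and S1 meets the methylene end C3. What are the two distances here? The calculation has 2.19 Å for C7-C4 and 2.68 Å for S1-C3 at the transition state of the substituted carbon at carbon path. And the bond orders? C7-C4 stands at 34% of its change in bond order, and S1-C3 stands at 31% of its change in bond order.

You now have both structures side by side, so on to the heights. In what follows, energies are given in electronic energy at ωB97M-V/def2-TZVP//B3LYP-D3(BJ)/def2-SVP in the gas phase, unless something else is named, and a barrier is counted from the separated molecules. In the calculation, from the substituted carbon at carbon path to the substituted carbon at sulfur path the barrier in electronic energy above the separated molecules at ωB97M-V/def2-TZVP//B3LYP-D3(BJ)/def2-SVP in the gas phase goes down by 6.0 kcal/mol, from 14.8 kcal/mol to 8.8 kcal/mol. With these two barriers in hand, the substituted carbon at sulfur path is favoured over the substituted carbon at carbon path, of the paths computed.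

What sets the two transition states apart? Go back to the two new bonds of the substituted carbon at sulfur path and ask how they stand against each other. Here, at the transition state of the substituted carbon at sulfur path, S1-C4 is less advanced than C7-C3. Where do the transition states stand along their paths? The transition state is early in both paths.

And what about the far side of the reaction, the two rings themselves? Each path has its own reaction energy, and in the calculation the reaction energy in electronic energy between the separate, relaxed molecules of the two sides at ωB97M-V/def2-TZVP//B3LYP-D3(BJ)/def2-SVP in the gas phase on the substituted carbon at carbon path, -49.2 kcal/mol, is higher than that on the substituted carbon at sulfur path, -51.9 kcal/mol.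

Finally, set a second pair of barriers beside the pair you have seen: the barrier in electronic energy above the separated molecules at B3LYP-D3(BJ)/def2-SVP in the gas phase on the substituted carbon at carbon path, 9.0 kcal/mol, is higher than that on the substituted carbon at sulfur path, 2.5 kcal/mol.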